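Look at the two partners before anything else. In `CC(C)/[CH:6]=[S+:3]/[O-:4]` the carbon C6 carries an isopropyl group and one hydrogen, and it is double-bonded to S3, which holds O4. S3 bears the formal plus charge and O4 the formal minus charge. In `COC(=O)[CH:7]=[CH2:5]` the ester group sits on C7, and right next to it stands C5, a methylene end. Now here is the step as drawn: `CC(C)/[CH:6]=[S+:3]/[O-:4].COC(=O)[CH:7]=[CH2:5]>>COC(=O)[C@@H:7]1[O:4][S:3][C@H:6](C(C)C)[CH2:5]1`. The step drawn here, read from left to right, is a 1,3-dipolar cycloaddition of a sulfine (a thiocarbonyl oxide) to an alkene.

What changes? C6-C5 forms and O4-C7 forms, so the carbon with the isopropyl group ends up joined to the methylene end, and the carbon with the ester group ends up joined to oxygen. C6-S3 drops to a single bond, and so does C5-C7. The product holds a ring of five atoms: C7, O4, S3, C6 and C5. The transition state in question is endo, with the ester carbonyl group s-cis to the C5-C7 double bond, and its reacting atoms form a ring of five atoms.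

So how high is the barrier? And does that question have one answer, or several? You need to ask where the count starts and which method does the counting.

What follows is electronic energy at ωB97M-V/def2-TZVP on geometries from B3LYP-D3(BJ)/def2-SVP in the gas phase wherever nothing else is named, with each barrier counted from the separated molecules. The step has a barrier of 15.0 kcal/mol in electronic energy above the separated molecules at ωB97M-V/def2-TZVP//B3LYP-D3(BJ)/def2-SVP in the gas phase.

Is there another place to start? Yes: the same saddle point also stands at a barrier of 20.0 kcal/mol in electronic energy above the complex of the two partners at ωB97M-V/def2-TZVP//B3LYP-D3(BJ)/def2-SVP in the gas phase.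

How far apart do the two zeros lie with the method that made the geometries? Counted from the complex of the two partners the barrier in electronic energy at B3LYP-D3(BJ)/def2-SVP in the gas phase is 8.6 kcal/mol higher than counted from the separated molecules. Keep basis-set superposition in mind: with a double-zeta basis, partners that sit close use each other's basis functions, so the complex and the saddle point both come out a few kcal/mol too low relative to the separated molecules.

Now change the method and return to the separated molecules. What do you get? With the saddle point and the minima on both sides kept as optimised at B3LYP-D3(BJ)/def2-SVP, the barrier in electronic energy above the separated molecules in the gas phase comes to 3.0 kcal/mol at B3LYP-D3(BJ)/def2-SVP, 9.4 kcal/mol at M06-2X/6-311+G(d,p), 14.6 kcal/mol at M06-2X/def2-TZVP, 12.7 kcal/mol at ωB97X-D/6-311+G(d,p) and 15.0 kcal/mol at ωB97M-V/def2-TZVP.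

Next, set each method against the one that made the geometries. Going from B3LYP-D3(BJ)/def2-SVP to M06-2X/6-311+G(d,p)//B3LYP-D3(BJ)/def2-SVP, in electronic energy in the gas phase, raises the barrier, counted from the separated molecules, by 6.4 kcal/mol. And the next pairing? Going from B3LYP-D3(BJ)/def2-SVP to M06-2X/def2-TZVP//B3LYP-D3(BJ)/def2-SVP, in electronic energy in the gas phase, raises the barrier, counted from the separated molecules, by 11.5 kcal/mol. And the last one? Going from B3LYP-D3(BJ)/def2-SVP to ωB97X-D/6-311+G(d,p)//B3LYP-D3(BJ)/def2-SVP, in electronic energy in the gas phase, raises the barrier, counted from the separated molecules, by 9.6 kcal/mol.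

Where does the step lead, once the ring is closed? The step has a -28.3 kcal/mol reaction energy in electronic energy between the minima at the two ends of the path at ωB97M-V/def2-TZVP//B3LYP-D3(BJ)/def2-SVP in the gas phase. The calculation gives a -33.8 kcal/mol reaction energy in electronic energy between the minima at the two ends of the path at B3LYP-D3(BJ)/def2-SVP in the gas phase.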